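Bonds to make and break in `C[c:4]1[cH:6][cH:2]c(=O)o[cH:9]1.CC(C)(C)[C:5]#[CH:7]>>CC(C)(C)[C:5]1=[CH:7][C@H:9]2OC(=O)[C@@H:2]1[CH:6]=[C:4]2C`: C2-C5 and C9-C7 form, and no bond breaks outright. As drawn, from left to right, this step is a Diels-Alder reaction of a 2-pyrone with an alkyne.

The pyrone `C[c:4]1[cH:6][cH:2]c(=O)o[cH:9]1` is a six-membered ring of five carbons and one oxygen. Going round it: C2, C6, C4, C9, the ring oxygen, then the unlabelled carbonyl carbon with its exocyclic oxygen, and that carbon is bonded to C2. C2 and C6 each bear a hydrogen, and C2 is also the ring atom next to the carbonyl carbon. C4 bears the methyl group. C9 bears a hydrogen and is bonded to the ring oxygen. Written with localised bonds, the ring has its double bonds at C2-C6 and C4-C9, with C6-C4 single between them.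

The alkyne `CC(C)(C)[C:5]#[CH:7]` is terminal: C5 bears the tert-butyl group, C7 bears a hydrogen, and C5-C7 is the triple bond. Its tert-butyl end, C5, pairs with C2; its hydrogen end, C7, pairs with C9.

C2-C6 drops to a single bond. C4-C9 drops to a single bond. C6-C4 rises to a double bond. C5-C7 drops to a double bond.

The product `CC(C)(C)[C:5]1=[CH:7][C@H:9]2OC(=O)[C@@H:2]1[CH:6]=[C:4]2C` has one new six-membered carbon ring, running through C2, C5, C7, C9, C4 and C6. C2 and C9 are now bridgeheads, and the third bridge between them is the ester link kept from the pyrone. C2 now bears C5 as well as its hydrogen, C6 and the carbonyl carbon; C9 bears C7 as well as its hydrogen, C4 and the ring oxygen.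

Gas phase, electronic energies, barriers from the separated molecules; the geometries come from B3LYP-D3(BJ)/def2-SVP. From B3LYP-D3(BJ)/def2-SVP to B3LYP-D3(BJ)/def2-TZVP this step's barrier goes from 18.5 kcal/mol to 22.1 kcal/mol: by +3.6 kcal/mol. Of its class 30 steps are computed alike: for them that move has a median of +3.6 kcal/mol, and eight of ten lie between +3.1 kcal/mol and +4.8 kcal/mol: this step lies inside that span. What to allow for on a next step of this class computed alike: 1.2 kcal/mol around the barrier at B3LYP-D3(BJ)/def2-SVP with the class's median added, as in eight of ten or more of these steps. On this step itself 18.5 kcal/mol with the median added gives 22.1 kcal/mol, 0.0 kcal/mol from the 22.1 kcal/mol at B3LYP-D3(BJ)/def2-TZVP: within that allowance; with nothing added the two barriers lie 3.6 kcal/mol apart; this step is itself among the 30 steps counted.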